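Which bonds have to be made and broken? Read them off the reaction as drawn: `FC(F)(F)[C:4](=[CH2:9])[N-:8][N+:2]#[C:1]C(F)(F)F>>FC(F)(F)[C:4]1=[N:8][N:2]=[C:1](C(F)(F)F)[CH2:9]1`. C1-C9 forms. C4-C9 drops to a single bond. N8-C4 rises to a double bond. C1-N2, drawn triple on the left, is drawn double on the right. The product is a five-membered ring, with a trifluoromethyl group on C1 and another on C4. As drawn, from left to right, this step is a 1,5-electrocyclisation of an N-vinyl nitrile imine.

Now, what do you quote as the barrier of this one saddle point? Which number moves when you change the kind of energy, and which when you change the level?

Start from a convention: energies are given in electronic energy at ωB97M-V/def2-TZVP//B3LYP-D3(BJ)/def2-SVP in the gas phase and a barrier is counted from the minimum at the reactant end of the path, unless something else is named. On that footing, the calculation finds a barrier that comes to 16.2 kcal/mol above the minimum at the reactant end of the path, in electronic energy at ωB97M-V/def2-TZVP//B3LYP-D3(BJ)/def2-SVP in the gas phase.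

Now walk through the kinds of energy, starting from this bare electronic value. What does zero-point energy do? You arrive at a barrier that comes to 15.3 kcal/mol above the minimum at the reactant end of the path, in electronic energy with zero-point energy at ωB97M-V/def2-TZVP//B3LYP-D3(BJ)/def2-SVP in the gas phase. And enthalpy? Here the saddle point carries a barrier that comes to 14.8 kcal/mol above the minimum at the reactant end of the path, in enthalpy at ωB97M-V/def2-TZVP//B3LYP-D3(BJ)/def2-SVP in the gas phase. Then free energy: the step shows a barrier that comes to 16.4 kcal/mol above the minimum at the reactant end of the path, in free energy (harmonic, 1 atm) at ωB97M-V/def2-TZVP//B3LYP-D3(BJ)/def2-SVP in the gas phase.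

The treatment after Grimme places the entropy of each vibration between that of a harmonic oscillator and that of a free rotor, the softer the vibration the closer to the rotor, while zero-point energy and enthalpy stay harmonic. Treated that way, the saddle point has a barrier that comes to 16.0 kcal/mol above the minimum at the reactant end of the path, in free energy (low modes after Grimme, 1 atm) at ωB97M-V/def2-TZVP//B3LYP-D3(BJ)/def2-SVP in the gas phase.

One more change of kind remains, the standard state. The harmonic route gives a barrier that comes to 16.4 kcal/mol above the minimum at the reactant end of the path, in free energy (harmonic, 1 M) at ωB97M-V/def2-TZVP//B3LYP-D3(BJ)/def2-SVP in the gas phase. The route after Grimme gives a barrier that comes to 16.0 kcal/mol above the minimum at the reactant end of the path, in free energy (low modes after Grimme, 1 M) at ωB97M-V/def2-TZVP//B3LYP-D3(BJ)/def2-SVP in the gas phase.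

Now the level of theory, the second thing you can vary. Keeping the structures of the saddle point and of the minima on both sides as B3LYP-D3(BJ)/def2-SVP gave them, the barrier in electronic energy above the minimum at the reactant end of the path in the gas phase is 19.4 kcal/mol at B3LYP-D3(BJ)/def2-SVP, 18.0 kcal/mol at ωB97X-D/6-311+G(d,p), 19.2 kcal/mol at ωB97X-D/def2-SVP and 16.2 kcal/mol at ωB97M-V/def2-TZVP. Take each change against the geometry's own level. In electronic energy in the gas phase, the change from B3LYP-D3(BJ)/def2-SVP to ωB97X-D/6-311+G(d,p)//B3LYP-D3(BJ)/def2-SVP lowers the barrier, counted from the minimum at the reactant end of the path, by 1.4 kcal/mol. In electronic energy in the gas phase, the change from B3LYP-D3(BJ)/def2-SVP to ωB97X-D/def2-SVP//B3LYP-D3(BJ)/def2-SVP moves the barrier, counted from the minimum at the reactant end of the path, by 0.2 kcal/mol: the two values count as about the same.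

Where does the step lead? This step has a reaction energy that comes to -51.5 kcal/mol between the minima at the two ends of the path, in electronic energy at ωB97M-V/def2-TZVP//B3LYP-D3(BJ)/def2-SVP in the gas phase. The same step has a reaction energy that comes to -39.8 kcal/mol between the minima at the two ends of the path, in electronic energy at B3LYP-D3(BJ)/def2-SVP in the gas phase.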